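`C=C/[CH:6]=[C:3](CC)\[CH:1]=[CH:7]/[CH3:2]>>C=C[CH2:6]/[C:3](CC)=[CH:1]\[CH:7]=[CH2:2]`

`C=C/[CH:6]=[C:3](c1ccc(O)cc1)\[CH:1]=[CH:7]/[CH3:2]>>C=C[CH2:6]/[C:3](c1ccc(O)cc1)=[CH:1]\[CH:7]=[CH2:2]`

Taken from left to right as drawn, the one reaction is a [1,5]-sigmatropic hydrogen shift and so is the other.

The single change between the two structures is the group on C3: ethyl in the ethyl member, 4-hydroxyphenyl in the 4-hydroxyphenyl member. On the left-hand side of each stands an open carbon chain with a vinyl group on C6, double bonds at C3-C6 and C7-C1, and a methyl end at C2 that carries H2. On the right-hand side, C6 is a saturated carbon that carries the former H2 and the vinyl group, and C2 is a terminal methylene. The right-hand side has an H2-C6 bond that the left-hand side lacks, and the H2-C2 bond is gone. C1-C3 rises to a double bond, and C2-C7 rises to a double bond. C3-C6 drops to a single bond, and C7-C1 drops to a single bond. On both sides the changed group stands directly on C3, itself an atom whose bonds change. C3 is next to C6, the carbon that takes up H2, and three bonds from C2, the carbon that gives it up. In the 4-hydroxyphenyl member the hydroxy group stands on the ring carbon opposite the one bonded to C3.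

Both reaction energies are defined alike: the difference between the reactant and the product, each at its lowest located minimum, with the left-hand side subtracted; lower means further towards the negative; at 1.0 kcal/mol or less apart, two reaction energies are too close to call; the structures of reactants and products were optimised once, at B3LYP-D3(BJ)/def2-SVP, and their harmonic frequencies come from that level too; the four reaction energies are computed at B3LYP-D3(BJ)/def2-SVP for the gas phase; the zero-point-corrected energy of a molecule is its electronic energy together with what its harmonic vibrations hold at absolute zero.

In electronic energy the ethyl member shows a reaction energy of 4.3 kcal/mol, the 4-hydroxyphenyl member one of 5.7 kcal/mol, so that the ethyl member lies 1.4 kcal/mol lower.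

In the zero-point-corrected energy, 4.4 kcal/mol is computed as the reaction energy of the ethyl member, 5.7 kcal/mol as that of the 4-hydroxyphenyl member: the ethyl member is lower in reaction energy by 1.3 kcal/mol.

Subtracting the ethyl member's reaction energy from the 4-hydroxyphenyl member's gives the energy of a formal exchange: the 4-hydroxyphenyl member's reaction forwards, the ethyl member's backwards.

Between electronic energy and the zero-point-corrected energy the shifts in reaction energy are +0.1 kcal/mol for the ethyl member, 0.0 kcal/mol for the 4-hydroxyphenyl member: the difference goes from +1.4 kcal/mol to +1.3 kcal/mol, a change of 0.1 kcal/mol.

For this class the count runs over 146 pairs, which draw on 105 reactions: a reaction energy shifts by 0.2 kcal/mol in the median, a difference by 0.1 kcal/mol (sizes only); eight in ten differences change by 0.2 kcal/mol at most; a lower member is named in electronic energy in 81 pairs; in the zero-point-corrected energy that member stays lower in 74, gives way in none, and the call is too close in 7; that count includes this pair.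

On a further pair from this class, carry the difference in electronic energy over unchanged; eight times out of ten the difference in the zero-point-corrected energy lies within 0.2 kcal/mol of that; in 74 of the 81 ranked pairs the lower member stays the same; the 0.1 kcal/mol of a difference compares with 0.2 kcal/mol for a reaction energy on its own: at least double; agreement between the two settings is counted; the accuracy of the harmonic treatment is a separate matter.

In this pair the difference changes by 0.1 kcal/mol, within the rule's 0.2 kcal/mol; the ranking is the same both times: the ethyl member lies lower in electronic energy and in the zero-point-corrected energy.

How often such an estimate holds was counted on some computed cases of the class; for further cases it may hold less often.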